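Two bonds have to form in `Cl[C:3]1=[CH:6]C[CH:4]=[CH:5]1.C/[N:9]=[CH:2]/c1ccoc1>>C[N:9]1[C@@H:6]2C[C@@H:4]([CH:5]=[C:3]2Cl)[C@@H:2]1c1ccoc1`: C4-C2 and C6-N9. No pair of atoms loses its bond altogether: C3-C6 and C4-C5 each drop to a single bond, C2-N9 drops to a single bond, and C5-C3 rises to a double bond. The five-membered ring of `Cl[C:3]1=[CH:6]C[CH:4]=[CH:5]1` bears chlorine on C3 and has its two double bonds at C3-C6 and C4-C5, which leaves C4 and C6 as the ends of the diene. A methylene carbon links these two ends within the ring. The partner `C/[N:9]=[CH:2]/c1ccoc1` offers its C2-N9 double bond, with a methyl group on N9 and a furan ring on C2. As drawn, from left to right, this step is a hetero-Diels-Alder reaction of a diene with a heterodienophile. At the saddle point the reacting atoms form a ring of six atoms, and its shape is exo.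

The saddle point and the minima on both sides were optimised at B3LYP-D3(BJ)/def2-SVP in gas phase, and each other level is a single point on those geometries. How high is the barrier at the geometry's own level? What do the other levels give for this saddle point, and what reaction energy goes with each? Unless the sentence names something else, read every energy as electronic energy at B3LYP-D3(BJ)/def2-SVP in the gas phase and every barrier as measured from the separated molecules.

The geometry's own level comes first, and there the calculation finds an 18.5 kcal/mol barrier at B3LYP-D3(BJ)/def2-SVP in the gas phase, in electronic energy, above the separated molecules. The single point in the other basis set yields an 18.6 kcal/mol barrier at B3LYP-D3(BJ)/6-31G(d)//B3LYP-D3(BJ)/def2-SVP in the gas phase, in electronic energy, above the separated molecules. The single point with the other functional yields a 21.8 kcal/mol barrier at ωB97X-D/def2-SVP//B3LYP-D3(BJ)/def2-SVP in the gas phase, in electronic energy, above the separated molecules.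

Now the reaction energies, in the same order of levels, from the two reactants to the bicyclic product. The geometry's own level assigns the step a -16.0 kcal/mol reaction energy at B3LYP-D3(BJ)/def2-SVP in the gas phase, in electronic energy, between the separate, relaxed molecules of the two sides. The other basis set leads to a -15.1 kcal/mol reaction energy at B3LYP-D3(BJ)/6-31G(d)//B3LYP-D3(BJ)/def2-SVP in the gas phase, in electronic energy, between the separate, relaxed molecules of the two sides. The other functional leads to a -23.1 kcal/mol reaction energy at ωB97X-D/def2-SVP//B3LYP-D3(BJ)/def2-SVP in the gas phase, in electronic energy, between the separate, relaxed molecules of the two sides.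

What separates each single-point barrier from the barrier at the geometry's own level? The change of basis set comes first. In electronic energy in the gas phase, the change from B3LYP-D3(BJ)/def2-SVP to B3LYP-D3(BJ)/6-31G(d)//B3LYP-D3(BJ)/def2-SVP moves the barrier, counted from the separated molecules, by 0.1 kcal/mol: the two values count as about the same. The change of functional comes next. In electronic energy in the gas phase, the change from B3LYP-D3(BJ)/def2-SVP to ωB97X-D/def2-SVP//B3LYP-D3(BJ)/def2-SVP raises the barrier, counted from the separated molecules, by 3.3 kcal/mol.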